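To get from one side of `C/[C:5](=[N:4]\O)[NH:1][C:7](N)=O>>[H]/[N:1]=[C:5](\C)[N:4](O)[C:7](N)=O` to the other, the new bond C7-N4 forms and N1-C7 breaks. Read it as a synthetic chemist reads any drawn rearrangement: the carbonyl carbon C7, with its amino group attached, leaves the nitrogen N1 and ends up on N4, the nitrogen that carries the hydroxyl group. Both nitrogens sit on C5, which also holds the methyl group. In the same step N1-C5 rises to a double bond and C5-N4 drops to a single bond, so the carbon-nitrogen double bond changes places. Nothing comes in from outside: one molecule goes in and one comes out, with the same atoms.

At the saddle point the reacting atoms form a ring of four atoms: N1, C5, N4 and C7. The saddle point and the minima on both sides were optimised at B3LYP-D3(BJ)/def2-SVP. Two single points stand on those geometries, B3LYP/def2-SVP and ωB97M-V/def2-TZVP.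

How high is the barrier for this rearrangement? How far does that figure differ from one level to the next? And what does the step cost from end to end? What follows is electronic energy at B3LYP-D3(BJ)/def2-SVP in the gas phase wherever nothing else is named, with each barrier counted from the minimum at the reactant end of the path.

Take the first single point. Going from B3LYP-D3(BJ)/def2-SVP to B3LYP/def2-SVP//B3LYP-D3(BJ)/def2-SVP, in electronic energy in the gas phase, moves the barrier, counted from the minimum at the reactant end of the path, by 0.2 kcal/mol, which counts as about the same. Next comes the second single point. Going from B3LYP-D3(BJ)/def2-SVP to ωB97M-V/def2-TZVP//B3LYP-D3(BJ)/def2-SVP, in electronic energy in the gas phase, lowers the barrier, counted from the minimum at the reactant end of the path, by 1.2 kcal/mol.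

Now the barrier itself. For the carbonyl carbon's move from one nitrogen to the other, with the saddle point and the minima on both sides kept as optimised at B3LYP-D3(BJ)/def2-SVP, the barrier in electronic energy above the minimum at the reactant end of the path in the gas phase comes to 54.6 kcal/mol at B3LYP-D3(BJ)/def2-SVP, 54.5 kcal/mol at B3LYP/def2-SVP and 53.5 kcal/mol at ωB97M-V/def2-TZVP.

That leaves the cost from end to end. For the step as drawn, the calculation has a 19.8 kcal/mol reaction energy in electronic energy between the minima at the two ends of the path at B3LYP-D3(BJ)/def2-SVP in the gas phase. Beside it stands a 20.0 kcal/mol reaction energy in electronic energy between the minima at the two ends of the path at B3LYP/def2-SVP//B3LYP-D3(BJ)/def2-SVP in the gas phase. The third figure for the step is an 18.6 kcal/mol reaction energy in electronic energy between the minima at the two ends of the path at ωB97M-V/def2-TZVP//B3LYP-D3(BJ)/def2-SVP in the gas phase.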